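What the forecaster could see was the drawing of the step, the bonds that change and the method to be used; every number of the calculation stayed hidden from it. A chemist reading over its shoulder starts from the same place, with this drawing: `F[C:6]F.Cc1ccc([C:5]#[C:4]C(F)(F)F)cc1>>Cc1ccc([C:5]2=[C:4](C(F)(F)F)[C:6]2(F)F)cc1`. As drawn, from left to right, this step is an addition of a singlet carbene to an alkyne (a cyclopropene forms). Partner A is `F[C:6]F`, which bears C6, and partner B is `Cc1ccc([C:5]#[C:4]C(F)(F)F)cc1`, which bears C4 and C5.

Read the structures as you would read any scheme. C6 is a lone carbon carrying two fluorines and nothing else. C4 and C5 are the two ends of a triple bond. C4 carries the trifluoromethyl group, and C5 carries a benzene ring with a methyl group para to it. On the product side C6 is bonded to both C4 and C5, so two bonds form, C6-C5 and C6-C4. C5-C4 is drawn there as a double bond. The product has a three-membered ring, and each group stays on the carbon where it started.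

The forecaster reasoned from these structures alone. It reasoned that the carbene at C6 should be stabilized, electrophilic and sluggish. The forecaster argued that an alkyne would be a poor partner for such a carbene, so the addition should have a barrier to pass. It thought the trifluoromethyl group on C4 would withdraw electron density and make the alkyne less nucleophilic, which should push the barrier up. It expected the aryl group to make up part of that. It assumed that the trifluoromethyl group should leave C4 electron poor and the aryl group should make C5 the electron-rich end, which is probably mistaken: the usual picture of such an alkyne makes C4 the more nucleophilic end. On the forecaster's premise, an electrophilic carbene should approach C5 preferentially. The forecaster concluded that C6-C5 would be the shorter of the two distances at the transition state and C6-C4 the longer. Both forming bonds should still be long at that point. The forecaster reasoned that the step should be strongly exothermic because two new bonds would replace one pi bond, and that the transition state should come early.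

The energy comes first, and barriers are counted from the separated molecules; unless something else is named they are given in electronic energy, in the gas phase, at ωB97M-V/def2-TZVP//B3LYP-D3(BJ)/def2-SVP. The whole step carries a reaction energy of -52.3 kcal/mol in electronic energy between the separate, relaxed molecules of the two sides at ωB97M-V/def2-TZVP//B3LYP-D3(BJ)/def2-SVP in the gas phase. On the way there the partners pass a 5.3 kcal/mol barrier in electronic energy above the separated molecules at ωB97M-V/def2-TZVP//B3LYP-D3(BJ)/def2-SVP in the gas phase. The blind forecast of 12.0 kcal/mol for the barrier in electronic energy above the separated molecules at ωB97M-V/def2-TZVP//B3LYP-D3(BJ)/def2-SVP in the gas phase came out 6.7 kcal/mol too high.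

What does each partner pay to reach its transition-state shape? The electronic distortion energy of partner B at B3LYP-D3(BJ)/def2-SVP in the gas phase, 4.0 kcal/mol, is larger than that of partner A, 0.3 kcal/mol. Once in those shapes, the two partners meet with an electronic interaction energy of -4.8 kcal/mol between the two distorted partners at the transition state at B3LYP-D3(BJ)/def2-SVP in the gas phase.

Which way do the electrons go between the partners? The frontier orbitals come into it here. The gap from the HOMO of partner B to the LUMO of partner A at B3LYP-D3(BJ)/def2-SVP, 4.5 eV, is smaller than the gap from the HOMO of partner A to the LUMO of partner B at B3LYP-D3(BJ)/def2-SVP, 6.7 eV. The charges and bond orders come next, and the charges are IAO charges and the bond orders are of Wiberg's kind, in the IAO basis, at B3LYP-D3(BJ)/def2-SVP. Partner A has taken up 0.08 e of charge at the transition state, and partner B has given up 0.08 e of charge at the transition state.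

Now the geometry of the transition state, taken one forming bond at a time. The optimised structure has a C6-C5 distance of 2.70 Å at the transition state. The forecast of 2.20 Å for C6-C5 came out 0.50 Å too short. The same pair of atoms shows a C6-C5 distance of 1.46 Å at the product end of the path. For the second forming bond the optimised structure has a C6-C4 distance of 2.15 Å at the transition state. The forecast of 2.60 Å for C6-C4 came out 0.45 Å too long. That pair of atoms shows a C6-C4 distance of 1.45 Å at the product end of the path.

How far have the bonds come at this point? The bond order of C6-C5 at the transition state, 0.18, is smaller than that of C6-C4, 0.27. The two alkyne carbons show C5-C4 with a bond order of 2.47 at the transition state. C6-C5 stands at 17% of its change in bond order, and C6-C4 stands at 26% of its change in bond order. The two forming bonds have made 22% of their change in bond order on average, and the step shows a synchronicity of 0.79 at the transition state. The path runs in two stages through a single transition state, with no minimum between them. The blind forecast that the transition state would be early holds: the saddle point is early.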